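Question: how do the two ways of splitting the four-membered lactone `C[C@:4]1(c2cccc(C#N)c2)[CH2:6][C:1](=O)[O:7]1` into two molecules compare in their barriers?

The ring as drawn holds four atoms: three carbons and one oxygen. C4 carries a methyl group and an aryl ring, and that aryl ring has a cyano group in the meta position. C4 is bonded to the ring oxygen O7 and to the methylene C6. C1 is the carbonyl carbon, bonded to both C6 and O7.

Each way of splitting the ring breaks two opposite ring bonds. One way is the loss of carbon dioxide: `C[C@:4]1(c2cccc(C#N)c2)[CH2:6][C:1](=O)[O:7]1>>C[C:4](c1cccc(C#N)c1)=[CH2:6].O=[C:1]=[O:7]`. Here C6-C1 breaks and C4-O7 breaks, while C6-C4 rises to a double bond and O7-C1 rises to a double bond. The products are the alkene `C=C(C)c1cccc(C#N)c1` and carbon dioxide, `O=C=O`. The other way is the loss of a ketene: `C[C@@:4]1(c2cccc(C#N)c2)[CH2:6][C:1](=O)[O:7]1>>C[C:4](c1cccc(C#N)c1)=[O:7].O=[C:1]=[CH2:6]`. Here C6-C4 breaks and O7-C1 breaks, while C6-C1 rises to a double bond and C4-O7 rises to a double bond. The products are the ketone `CC(=O)c1cccc(C#N)c1` and the ketene `C=C=O`. The same four ring bonds are involved on both paths, with their roles exchanged. The lactones drawn in the two equations are mirror images, but either enantiomer can take either path.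

The forecaster reasoned that positive character at C4 would be stabilized by its tertiary, benzylic surroundings. The forecaster thought that the meta cyano group would blunt this help and leave it in place. It reasoned that carbon dioxide and the alkene would both be very stable, with a strongly downhill product side. The forecaster argued that ketene would be far less stable than carbon dioxide, with a much weaker pull on that side. It judged that the tertiary benzylic centre would give no comparable help to the loss of a ketene. The forecaster expected that the carbon dioxide path would have the clearly lower barrier, and it expected a definite gap between the two barriers.

Now the energies: unless something else is named, an energy here is an electronic energy at ωB97M-V/def2-TZVP on geometries from B3LYP-D3(BJ)/def2-SVP in the gas phase, and a barrier is counted from the reactant at its lowest located minimum. The blind forecast that the loss of carbon dioxide path would have the lower barrier holds: the barrier in electronic energy above the reactant at its lowest located minimum at ωB97M-V/def2-TZVP//B3LYP-D3(BJ)/def2-SVP in the gas phase on the loss of carbon dioxide path, 38.9 kcal/mol, is lower than that on the loss of a ketene path, 54.4 kcal/mol. The blind forecast of 10.0 kcal/mol for the gap by which the loss of carbon dioxide path would lie below the other, both barriers taken in electronic energy above the reactant at its lowest located minimum at ωB97M-V/def2-TZVP//B3LYP-D3(BJ)/def2-SVP in the gas phase, came out 5.5 kcal/mol too small. The loss of carbon dioxide path is favoured over the loss of a ketene path, of the paths computed. In the calculation, the barrier in electronic energy above the reactant at its lowest located minimum at ωB97M-V/def2-TZVP//B3LYP-D3(BJ)/def2-SVP in the gas phase of the loss of carbon dioxide path lies 15.5 kcal/mol below that of the loss of a ketene path. Beside these figures stands a second pair: the barrier in electronic energy above the reactant at its lowest located minimum at B3LYP-D3(BJ)/def2-SVP in the gas phase on the loss of a ketene path, 47.8 kcal/mol, is higher than that on the loss of carbon dioxide path, 32.4 kcal/mol. Computed across each equation, the reaction energy in electronic energy between the separate, relaxed molecules of the two sides at ωB97M-V/def2-TZVP//B3LYP-D3(BJ)/def2-SVP in the gas phase on the loss of a ketene path, 26.9 kcal/mol, is higher than that on the loss of carbon dioxide path, -7.6 kcal/mol.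

The next question is what the two transition states share. By bond order is meant the Wiberg bond order in the IAO basis, by charge the IAO charge, at B3LYP-D3(BJ)/def2-SVP. The transition state is central in both paths, and the mean share of their change in bond order that the two breaking bonds have made at the transition state of the loss of a ketene path, 57%, and that at the transition state of the loss of carbon dioxide path, 58%, are about the same.

The two paths differ in the balance between their breaking bonds. At the transition state of the loss of carbon dioxide path, C6-C1 is less advanced than C4-O7, and at the transition state of the loss of a ketene path, C6-C4 is further along than O7-C1. Across the pair, the synchronicity at the transition state of the loss of a ketene path, 0.76, is larger than that at the transition state of the loss of carbon dioxide path, 0.55.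

The charges on the ring atoms are the remaining question. On the ring oxygen, the charge on O7 at the transition state of the loss of carbon dioxide path, -0.54 e, is more negative than that at the transition state of the loss of a ketene path, -0.38 e. On the methylene, the charge on C6 at the transition state of the loss of a ketene path, -0.45 e, is more negative than that at the transition state of the loss of carbon dioxide path, -0.37 e.

Does the charge on C6 at the transition state go along with the barrier in this pair?

In this pair the lower barrier in electronic energy above the reactant at its lowest located minimum at ωB97M-V/def2-TZVP//B3LYP-D3(BJ)/def2-SVP in the gas phase goes with the less negative charge on C6 at the transition state.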